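Look at the reactant `C[CH2:7][CH2:1][C:2](C)(C)[CH2:9][NH2:5]` and ask what sits on each reacting atom. C2 is a quaternary carbon: it bears two methyl groups, the methylene C1 and the methylene C9. C9 carries the amino nitrogen N5, and N5 carries H5. On the other side, C1 is bonded to C7, a methylene that bears a terminal methyl group. Count around: H5, N5, C9, C2, C1, C7. That makes six atoms, so a ring of six closes when H5 reaches C7.

Which bonds have to change? Compare the reactant with the three products, `[CH2:1]=[C:2](C)C`, `[CH2:9]=[NH:5]` and `C[CH3:7]`. The bond C7-H5 forms. The bond N5-H5 breaks. The bond C2-C9 breaks, and the bond C1-C7 breaks. Between the two pictures C9-N5 rises to a double bond, and C2-C1 rises to a double bond. You pay with three single bonds; you receive one single bond and two pi bonds.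

What would you guess from the drawings alone? A forecaster who saw only the structures reasoned that six electrons in a six-membered array make the step thermally allowed. It reasoned that two carbon-carbon bonds and one N-H bond are given up for a single new bond to hydrogen, so the barrier should be costly. The forecaster thought that the two methyl groups on C2 would help the developing alkene somewhat. It reasoned that nothing activates C7 as an acceptor of hydrogen, so the transfer should be costly. The forecaster mistook C1-C7 for the weakest of the breaking bonds, which in this reactant is C2-C9, and it expected C1-C7 to be strongly stretched at the saddle point. The N-H bond was thought to be stiffer, so its stretch should be moderate. The forecaster concluded that the cleavage of the carbon-carbon bond would be the more advanced of these two changes.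

Now the saddle point itself. How long are the four bonds there? The calculation gives 1.50 Å for C7-H5 and 1.18 Å for N5-H5 and 2.10 Å for C2-C9 and 2.53 Å for C1-C7 at the transition state. On the N-H bond: the forecast of 1.30 Å for N5-H5 was 0.12 Å too long, which counts as a hit. On the carbon-carbon bond next to the ethyl end: the forecast of 2.20 Å for C1-C7 was 0.33 Å too short.

How far has each bond come? A word on the yardstick: bond orders are Wiberg bond orders in the IAO basis and charges are IAO charges, at B3LYP-D3(BJ)/def2-SVP on the data set's geometries. On the hydrogen transfer the calculation finds that C7-H5 has made 34% of its change in bond order at the transition state, and N5-H5 has made 38% of its change in bond order. For the two carbon-carbon bonds it finds that C2-C9 has made 57% of its change in bond order, and C1-C7 has made 66% of its change in bond order. On the pair that was singled out above: the blind forecast that C1-C7 would be further along than N5-H5 at the transition state holds: at the transition state, C1-C7 is further along than N5-H5. What of the two bonds that become double? The calculation gives a bond order of 1.42 for C9-N5 at the transition state and a bond order of 1.46 for C2-C1. Where does that place the saddle point as a whole? By the calculation, on average the four forming and breaking bonds stand at 49% of their change in bond order, and this is a central transition state.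

Only now do you need energies, and you need to know what they mean: energies are given in electronic energy at B3LYP-D3/TZVP in the gas phase, unless something else is named, and a barrier is counted from the reactant as the data set optimised it on its own. The energies are the RGD1 data set's own, at B3LYP-D3/TZVP; the set assigned the saddle point to this reaction with a trained classifier and reports no path followed from it at a DFT level; bond orders and charges are ours, at B3LYP-D3(BJ)/def2-SVP on the data set's geometries. How high is the climb? The calculation gives a 98.2 kcal/mol barrier in electronic energy at B3LYP-D3/TZVP in the gas phase (above the reactant as the data set optimised it on its own). On that height: the blind forecast of 70.0 kcal/mol for the barrier in electronic energy at B3LYP-D3/TZVP in the gas phase (above the reactant as the data set optimised it on its own) was 28.2 kcal/mol too low. How do the two sides compare? The calculation gives a reaction energy of 37.3 kcal/mol in electronic energy at B3LYP-D3/TZVP in the gas phase (between the molecules of the two sides, each as the data set optimised it on its own). And the way back, three molecules coming into one ring of six atoms? For that the calculation gives a reverse barrier of 61.0 kcal/mol in electronic energy at B3LYP-D3/TZVP in the gas phase (above the separate products, each as the data set optimised it on its own).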